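Look at `C[C:1]1=[CH:9][S:4][C@@H:2]1Br>>C/[C:1]([CH:9]=[S:4])=[CH:2]\Br`: the bond that has to break is S4-C2, and you have no new sigma link to make between separate atoms, no bond that forms as drawn. What else has to change in the drawing? C1-C2 rises to a double bond, S4-C9 rises to a double bond, and C9-C1 drops to a single bond. That is the bromo member.

Now make one change. Take the bromine off C2, put an isopropoxy group in its place, and you have `C[C:1]1=[CH:9][S:4][C@@H:2]1OC(C)C`. Everything else in the molecule stays as it was, and S4-C2 is again the bond that breaks. Where does the change sit, then? Directly on C2, an atom that loses a bond. In the bromo member C2 carries bromine, and in the isopropoxy member it carries oxygen.

That leaves you with two open questions. What does the swap do to the barrier? And what charge do you find at each end of S4-C2 once the transition state is reached?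

Energies come next: what follows is electronic energy at ωB97M-V/def2-TZVP on geometries from B3LYP-D3(BJ)/def2-SVP in the gas phase, with each barrier counted from the reactant at its lowest located minimum, wherever nothing else is named. How high are the two barriers? In the calculation, going from the isopropoxy member to the bromo member raises the barrier in electronic energy above the reactant at its lowest located minimum at ωB97M-V/def2-TZVP//B3LYP-D3(BJ)/def2-SVP in the gas phase by 12.2 kcal/mol, from 14.4 kcal/mol to 26.6 kcal/mol. Hold a second pair of figures beside that one: the barrier in electronic energy above the reactant at its lowest located minimum at B3LYP-D3(BJ)/def2-SVP in the gas phase for the isopropoxy member, 8.8 kcal/mol, is lower than that for the bromo member, 19.6 kcal/mol. You can set the two gaps side by side yourself.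

Now go to the saddle points, one member and then the other. The charges are IAO charges and the bond orders are of Wiberg's kind, in the IAO basis, at B3LYP-D3(BJ)/def2-SVP. Where does each transition state stand on the path? Here the transition state is central in both members.

Start at the atom that carries the varied group. What charge sits on C2? The optimised structures tell you that the charge on C2 at the transition state of the isopropoxy member, 0.16 e, is more positive than that at the transition state of the bromo member, -0.14 e. Then cross to the other end of the breaking bond. What charge sits on S4? At this atom the charge on S4 at the transition state of the bromo member, -0.04 e, is more positive than that at the transition state of the isopropoxy member, -0.19 e.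

Where does each member end up? Its product is the open chain, `C/C(C=S)=C\Br` for bromo and `C/C(C=S)=C\OC(C)C` for isopropoxy. For these two chains, the reaction energy in electronic energy between the reactant and the product, each at its lowest located minimum at ωB97M-V/def2-TZVP//B3LYP-D3(BJ)/def2-SVP in the gas phase for the bromo member, -3.6 kcal/mol, is higher than that for the isopropoxy member, -9.6 kcal/mol.

And the barrier beside the charge on S4 at the transition state: how do the two go in this pair?

In this pair the lower barrier in electronic energy above the reactant at its lowest located minimum at ωB97M-V/def2-TZVP//B3LYP-D3(BJ)/def2-SVP in the gas phase goes with the more negative charge on S4 at the transition state.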